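`[CH:9]#[N+:2][S-:3].C[C:1](C)=[CH:7]c1ccncc1`

Look at the two partners as drawn, and begin with the alkene. What sits on C1? Two methyl groups. What sits on C7? One hydrogen and a pyridine ring, bonded to C7 through a ring carbon. Now the other partner, a chain of three atoms. C9 carries one hydrogen and is triple-bonded to N2. N2 has a formal positive charge, and S3, at the other end of the chain, has a formal negative charge. Here is the step: `[CH:9]#[N+:2][S-:3].C[C:1](C)=[CH:7]c1ccncc1>>C[C:1]1(C)[S:3][N:2]=[CH:9][C@@H:7]1c1ccncc1`. As drawn, from left to right, this step is a 1,3-dipolar cycloaddition of a nitrile sulfide to an alkene.

What does the right-hand side tell you? The product holds a five-membered ring. Walk round it with me: C1 is bonded to S3, S3 to N2, N2 to C9, C9 to C7, and C7 to C1. Which bonds are new? Two bonds form, C9-C7 and S3-C1. And the old ones? C7-C1 drops to a single bond, and C9-N2 is drawn as a triple bond on the left and as a double bond on the right. Still open are the height of the climb, the place of the transition state and the way the two new bonds share the path; you take those as questions, one at a time.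

For what comes, unless something else is named, an energy here is an electronic energy at B3LYP-D3(BJ)/def2-SVP in the gas phase, and a barrier is counted from the complex of the two partners. Likewise, by bond order is meant the Wiberg bond order in the IAO basis, by charge the IAO charge. Start by watching C9-C7 and S3-C1. In the calculation, 25% into the stretch of the path in which the bonds change, the electronic energy at B3LYP-D3(BJ)/def2-SVP in the gas phase stands at 12.9 kcal/mol above the complex of the two partners; C9-C7 is 2.26 Å long (bond order 0.24), S3-C1 is 2.86 Å long (0.19).

Where does the transition state lie? The transition state comes at 28% of the stretch of the path in which the bonds change. Judged by how far the bond changes have come, the transition state is early.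

How high is that climb? The calculation gives a barrier of 13.1 kcal/mol in electronic energy above the complex of the two partners at B3LYP-D3(BJ)/def2-SVP in the gas phase. Right beside it stands a barrier of 16.1 kcal/mol in electronic energy above the complex of the two partners at ωB97M-V/def2-TZVP//B3LYP-D3(BJ)/def2-SVP in the gas phase.

Do C9-C7 and S3-C1 change together or one after the other? Along the path the bonds change in one stage. C9-C7 reaches half of its change at 40% of the stretch of the path in which the bonds change, and S3-C1 reaches half of its change at 47% of that stretch.

Now read C9-C7 and S3-C1 once more, on the other side of the transition state. On the computed path, 77% into the stretch of the path in which the bonds change, the electronic energy at B3LYP-D3(BJ)/def2-SVP in the gas phase stands at 13.9 kcal/mol below the complex of the two partners; C9-C7 is 1.57 Å long (bond order 0.92), S3-C1 is 2.40 Å long (0.72).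

By the calculation, at 77% of that stretch the path is not yet at its end: the energy there lies 21.8 kcal/mol above the minimum at the product end of the path. The calculation finds a reaction energy in electronic energy between the minima at the two ends of the path at B3LYP-D3(BJ)/def2-SVP in the gas phase that comes to -35.7 kcal/mol. B3LYP-D3(BJ)/def2-SVP puts this step's reaction energy too high: on the same geometries ωB97M-V/def2-TZVP gives -45.0 kcal/mol.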